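What can be read off before any energy enters? The reaction as drawn is `n1(Cc2ccccc2)cc(c2c1cccc2)C[N:9](C)CC#C.[Br:6][CH2:7]C=C>>C#CC[N@@+:9](C)(Cc1cn(Cc2ccccc2)c2ccccc12)[CH2:7]C=C.[Br-:6]`. N9 carries a methyl group, a propargyl group and a methylene that joins it to the indole ring, whose ring nitrogen bears a benzyl group. C7 is a methylene carrying Br6 and a vinyl group. N9-C7 forms and C7-Br6 breaks; in the product N9 bears a positive formal charge and Br6 stands alone as bromide.

In kind, the step is a halide displacement at carbon by a tertiary amine.

What has to be known next? How high is the saddle point, in which kind of energy, and counted from where? To fix the terms, counting starts at the separate molecules, with gas-phase electronic energy, where nothing else is named. Both geometries and energies were computed with OrbMol v2, which is a neural network potential. For this step the computation yields a barrier of 16.9 kcal/mol, in electronic energy, above the isolated molecules. A single starting conformer lies behind the barrier.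

Is a bare electronic figure all that has to be known? The vibrations have a claim too. Free energy (298 K and 1 atm, low modes after Grimme) in place of electronic energy lifts the barrier measured from the separate molecules by 15.9 kcal/mol. The treatment of low modes after Grimme gives each vibration an entropy between that of a harmonic oscillator and that of a free rotor, closer to the rotor the softer the vibration, while zero-point energy and enthalpy stay harmonic. With that treatment the step shows a barrier of 32.8 kcal/mol, in free energy, above the isolated molecules.

One question remains open: where does the count begin? The two partners can be taken apart or taken as a pair. Counting from the complex of both partners instead of the isolated molecules puts 8.7 kcal/mol on the electronic barrier. For the pair, the step shows a barrier of 25.6 kcal/mol, in electronic energy, above the two partners' complex. The same saddle point, in the other kind of energy, stands at a barrier of 26.8 kcal/mol, in free energy, above the partners' complex. The potential was fitted to ωB97M-V with def2-TZVPD.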